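Take the reaction as drawn and ask which groups sit on or next to its reacting atoms: `CO[c:1]1[cH:9][cH:2]c(=O)o[cH:5]1.C[C:6]#[C:7]Br>>CO[C:1]1=[CH:9][C@H:2]2C(=O)O[C@@H:5]1[C:6](C)=[C:7]2Br`. The step drawn here, read from left to right, is a Diels-Alder reaction of a 2-pyrone with an alkyne. What do you see on the left? The pyrone, `CO[c:1]1[cH:9][cH:2]c(=O)o[cH:5]1`, is a six-membered ring of five carbons and one oxygen. A methoxy group sits on C1, the ring atom between C5 and C9. C5 carries a hydrogen and stands next to the ring oxygen, while C2 carries a hydrogen and stands next to the ring's carbonyl carbon. And the partner? The alkyne `C[C:6]#[C:7]Br` has three carbons: C6 carries a methyl group and C7 a bromine atom.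

What do you find on the right? There is one molecule, `CO[C:1]1=[CH:9][C@H:2]2C(=O)O[C@@H:5]1[C:6](C)=[C:7]2Br`, and it is bridged: C2 and C5 are now linked by three separate bridges. One bridge is C9 and C1, the second is C7 and C6, and the third is the carbonyl carbon with the ring oxygen. Which bonds are new? C2-C7 forms, joining the carbon next to the carbonyl to the bromine-bearing carbon. C5-C6 forms, joining the carbon next to the ring oxygen to the methyl-bearing carbon. Which are gone? No link between two atoms is lost. C2-C9 and C1-C5 each drop to a single bond, C9-C1 rises to a double bond, and C7-C6 drops to a double bond.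

The geometries come from B3LYP-D3(BJ)/def2-SVP and stay the same at both levels; all energies are electronic energies in the gas phase; each reaction energy is taken between the separate, relaxed molecules of the two sides. This step's reaction energy is -47.5 kcal/mol at B3LYP-D3(BJ)/def2-SVP and -50.4 kcal/mol at ωB97M-V/def2-TZVP, a shift of -2.9 kcal/mol. Over 389 counted steps of this class, shifts run from -3.2 kcal/mol to -1.2 kcal/mol in eight cases of ten, with a median of -2.1 kcal/mol; this step, one of those counted, lies inside that span. As to a further step of the class, the class's rule gives that step's reaction energy at ωB97M-V/def2-TZVP as the one at B3LYP-D3(BJ)/def2-SVP less 2.1 kcal/mol, with a margin of 1.1 kcal/mol, as far as that span reaches from the median; the margin tells how well the one level can stand in for the other in this class, not how accurate either is. Worked on this step, -47.5 kcal/mol less 2.1 kcal/mol makes -49.6 kcal/mol, against -50.4 kcal/mol at ωB97M-V/def2-TZVP; the difference, 0.8 kcal/mol, is inside the margin.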